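Question: in the reaction `CO[C:3]1=[C:7](O[Si](C)(C)C)[CH2:1][C:6](=O)[O:4][CH2:8]1>>CO[C:3]([C:7](O[Si](C)(C)C)=[CH2:1])=[CH2:8].O=[C:6]=[O:4]`, which bonds change, between which atoms, and what sits at those atoms?

C3 carries a methoxy group and C7 a trimethylsilyloxy group, and the ring double bond joins these two carbons. C1 is a methylene that links C7 to C6. C6 is the carbonyl carbon of a ring ester: it carries a doubly bonded oxygen outside the ring and a single bond to the ring oxygen O4. C8 is a further methylene, between O4 and C3. The reactant is thus a six-membered ring of five carbons and one oxygen, running C3, C7, C1, C6, O4, C8 and closing at C3.

As drawn, from left to right, this step is a retro-hetero-Diels-Alder loss of carbon dioxide from a 3,6-dihydro-2-pyranone to a diene.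

Two ring bonds break: C1-C6, between a methylene and the carbonyl carbon, and C8-O4, between the other methylene and the ring oxygen. C1-C7 rises to a double bond. C3-C8 rises to a double bond. O4-C6 rises to a double bond. C3-C7 drops to a single bond.

The ring is gone from both products. The four-carbon product is an open chain with a double bond at each end: C1 and C8 are now terminal methylene carbons, while C7 still bears the trimethylsilyloxy group and C3 the methoxy group. The other product is carbon dioxide, in which C6 bears O4 and the former carbonyl oxygen.

Both barriers count from the reactant at its lowest located minimum, at B3LYP-D3(BJ)/def2-SVP in the gas phase, with geometries and harmonic frequencies of that level; in this class one molecule passes through the saddle point.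

Added here is the change in zero-point energy, the energy that a molecule's vibrations keep even at absolute zero.

This reaction's barrier: 30.8 kcal/mol in electronic energy, 28.9 kcal/mol with zero-point energy; the correction is -1.9 kcal/mol.

Over 491 counted reactions of the class: a median of -2.5 kcal/mol, -2.8 kcal/mol to -2.1 kcal/mol for four in five.

Taking 2.5 kcal/mol off the electronic barrier of each of these reactions gave the one with zero-point energy to within 0.4 kcal/mol in at least four cases in five: the margin to keep.

What the median correction gives here, 28.3 kcal/mol, misses the computed 28.9 kcal/mol by 0.6 kcal/mol: outside the margin.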